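`Cc1nn(-c2ccc(Cl)cc2)c2c1[C:2](=[O:7])CC(C)(C)C2.[MnH:8]<-1<-2(<-[C-]#[O+])(<-[C-]#[O+])<-[P:4](C)(CC[NH:3]2CC[P:6]1(C)C)C`

Around Mn8 we find the hydride H8, the phosphorus atoms P4 and P6, the nitrogen N3 and a pair of carbonyl ligands, and beside this complex stands a ketone, and we put the whole step on the board: `Cc1nn(-c2ccc(Cl)cc2)c2c1[C:2](=[O:7])CC(C)(C)C2.[MnH:8]<-1<-2(<-[C-]#[O+])(<-[C-]#[O+])<-[P:4](C)(CC[NH:3]2CC[P:6]1(C)C)C>>Cc1nn(-c2ccc(Cl)cc2)c2c1[C@@H:2]([O-:7])CC(C)(C)C2.[Mn+:8]<-1<-2(<-[C-]#[O+])(<-[C-]#[O+])<-[P:6](C)(CC[NH:3]2CC[P:4]1(C)C)C`

The origin of the coordinates and energies is a neural network potential, OrbMol v2. At the start Mn8 carries two carbon monoxide ligands and an amine pincer with two dimethylphosphino arms. Ethylene bridges join N3 to P4 and to P6, and each bridge closes a five-membered ring through the metal. N3 carries H3, and the Mn8-N3 link keeps that hydrogen beside the metal. In the ketone, C2 holds O7 and sits in a six-membered ring with a dimethyl-substituted carbon. That ring is fused to a pyrazole, which carries a methyl group and a chlorophenyl group.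

The step is a hydride transfer from manganese to a carbonyl carbon, which gives an ion pair. By the drawing, C2-H8 forms, and Mn8-H8 breaks. On the right of the drawing, C2 carries the former H8 and an oxide oxygen O7, and the metal carries a positive charge.

The drawing leaves us some questions. Do the partners begin apart or together? Does H8 leave the metal entirely? Where does H3 finish, and where do the ions finish? Which spin state do we assign?

We begin with the first of these. The two molecules lie together as one complex at the start. No bond lengths are given for the start and the end, as too few were checked.

Now we turn to the travelling hydrogen. C2-H8 is 1.52 Å in the transition state, and at the transition state Mn8-H8 measures 1.70 Å. Next we look at the ketone oxygen and its neighbours. O7···H3 comes to 1.80 Å at the transition state, and at the transition state N3-H3 comes to 1.03 Å. O7-C2 is 1.27 Å at the transition state. For the pincer we list its contacts to the metal. At the saddle point Mn8-N3 stands at 2.15 Å, and Mn8-P4 is 2.25 Å in the transition structure. Mn8-P6 is 2.28 Å in the transition state.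

We then answer the remaining questions in turn. The drawing leaves it out, but at the end H8 is still held by Mn8 as well. At the end H3 is still on N3 and holds O7, and the two ions lie together as a pair.

We move to the energies. OrbMol v2 was fitted to ωB97M-V/def2-TZVPD, and a small network taught at this level on like steps corrected the electronic energies. The complex was treated as a singlet at all three points. Gas-phase electronic energy is meant, counted from the first minimum. The climb to the saddle point costs a barrier that comes to 15.1 kcal/mol. Only one starting arrangement and conformer of the partners was followed. The second minimum sits 13.8 kcal/mol above the first. Beside it we write 1.3 kcal/mol for the reverse step. In one direction, forward or back, the barrier is near the error of the method. The electronic energies hold no zero-point energy, and a hydrogen moves in this step.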